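`C[C@@H:7]1[O:4][CH:3]=[C:5]1c1cccnc1`

The four-membered ring of the reactant holds C3, O4, C7 and C5, in that order around the ring. C7 is the saturated ring carbon: it bears a methyl group and a hydrogen, it is drawn as a stereocentre, and it is bonded to the ring oxygen O4 on one side and to C5 on the other. C5 bears the pyridine ring, attached through a carbon one atom away from the ring nitrogen. C3 carries a single hydrogen and stands between O4 and C5, and the one double bond of the ring joins it to C5.

The reaction as drawn is `C[C@@H:7]1[O:4][CH:3]=[C:5]1c1cccnc1>>C/[CH:7]=[C:5](\c1cccnc1)[CH:3]=[O:4]`. The step drawn here, read from left to right, is a four-electron ring opening of a 2H-oxete.

Setting the two sides against each other gives the bond changes. O4-C7 breaks, which opens the ring. O4-C3 rises to a double bond, and these two atoms become the aldehyde group of the product. C5-C7 rises to a double bond, which carries the methyl group at C7 and the pyridine ring at C5. C3-C5 drops to a single bond and links the aldehyde carbon to C5. In the product the ring is gone, C7 is no longer a stereocentre, and the new double bond is drawn with a defined geometry. The methyl group and the pyridine ring appear on both sides attached to the same atoms.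

The drawings leave the energies and the course of the bond changes open. For the bonds, by bond order is meant the Wiberg bond order in the IAO basis, by charge the IAO charge. How high is the barrier of this step? Where along the path does the transition state lie? How far has the breaking bond come at that point? In how many stages do the four bonds change? For the energies, barriers are counted from the minimum at the reactant end of the path; unless something else is named they are given in electronic energy, in the gas phase, at B3LYP-D3(BJ)/def2-SVP.

The distance to follow along the path is that between O4 and C7, the ring bond that is lost. At 5% of the stretch of the path in which the bonds change the electronic energy at B3LYP-D3(BJ)/def2-SVP in the gas phase is 11.5 kcal/mol above the minimum at the reactant end of the path, with O4-C7 at 1.64 Å (bond order 0.83).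

The next place to look is the saddle point. The transition state comes at 51% of the stretch of the path in which the bonds change. There the calculation finds a barrier of 23.3 kcal/mol in electronic energy above the minimum at the reactant end of the path at B3LYP-D3(BJ)/def2-SVP in the gas phase. Beside it stands a barrier of 26.3 kcal/mol in electronic energy above the minimum at the reactant end of the path at ωB97M-V/def2-TZVP//B3LYP-D3(BJ)/def2-SVP in the gas phase. Judged by how far the bond changes have come, the transition state is central. For the breaking bond itself, O4-C7 is half changed at 53% of the stretch of the path in which the bonds change.

And the number of stages? Along the path the bonds change in one stage.

Past the transition state, the same pair of atoms is the one to look at again. At 77% of the stretch of the path in which the bonds change the electronic energy at B3LYP-D3(BJ)/def2-SVP in the gas phase is 17.9 kcal/mol above the minimum at the reactant end of the path, with O4-C7 at 2.17 Å (bond order 0.22). The point at 77% of that stretch is not the path's end: its energy stands 40.3 kcal/mol above the minimum at the product end of the path. The step has a reaction energy in electronic energy between the minima at the two ends of the path at B3LYP-D3(BJ)/def2-SVP in the gas phase that comes to -22.4 kcal/mol.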